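`CCc1ccc[n:4][c:3]1[N:8]=[N+:5]=[N-:6]>>CCc1ccc[n:4]2[c:3]1[n:8][n:5][n:6]2`

`O=C(c1ccc[n:4][c:3]1[N:8]=[N+:5]=[N-:6])C(F)(F)F>>O=C(c1ccc[n:4]2[n:6][n:5][n:8][c:3]12)C(F)(F)F`

The pair shown is made of two reactions of a single class: each time, from left to right as drawn, an azide-tetrazole ring closure.

The ethyl member and the trifluoroacetyl member share one skeleton on the left-hand side: a pyridine ring whose nitrogen is N4, with the azide chain N8, N5, N6 attached through N8 to the neighbouring ring carbon C3. In that chain N5 bears a formal positive charge and N6 a formal negative charge, and the terminal atom N6 is bonded to N5 alone. The right-hand side of each member is a neutral fused bicycle with no formal charges. A five-membered tetrazole ring stands there beside the six-membered ring, and the two rings share one carbon and one nitrogen. The atoms N4, N6, N5, N8 and C3 make up the tetrazole ring, in that sequence. The one new bond is N4-N6, which closes this ring. No bond is lost as drawn, in either member. The one changed group sits on the ring carbon bonded to C3: an ethyl group in the ethyl member, and a trifluoroacetyl group, attached through its carbonyl carbon, in the trifluoroacetyl member. On the left-hand side this group stands next to C3, the carbon bearing the azide chain, with its ring carbon two bonds from N4. On the right-hand side it stands next to C3 again, where C3 is a fusion atom of the two rings.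

Reaction energies are ranked with their signs, the more negative being the lower, and not ranked at 1.0 kcal/mol or less apart; structures are not part of the comparison: reactants and products are those optimised at B3LYP-D3(BJ)/def2-SVP for both levels; both reaction energies are defined alike: the difference between the reactant and the product, each at its lowest located minimum, with the left-hand side subtracted; what is compared throughout is the electronic reaction energy in the gas phase.

At B3LYP/def2-SVP the reaction energy of the ethyl member is 0.2 kcal/mol and that of the trifluoroacetyl member 2.1 kcal/mol; the ethyl member's reaction energy is the lower of the two, by 1.9 kcal/mol.

The ethyl member has a reaction energy of -0.3 kcal/mol at B3LYP-D3(BJ)/def2-SVP, the trifluoroacetyl member one of 1.6 kcal/mol; the two differ by 1.9 kcal/mol, with the ethyl member the lower.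

Subtracting the ethyl member's reaction energy from the trifluoroacetyl member's gives the energy of a formal exchange: the trifluoroacetyl member's reaction forwards, the ethyl member's backwards.

On going from B3LYP/def2-SVP to B3LYP-D3(BJ)/def2-SVP the reaction energy of the ethyl member shifts by -0.5 kcal/mol, the one of the trifluoroacetyl member by -0.5 kcal/mol: the difference stays at +1.9 kcal/mol, the same to the tenth.

The count for this class covers 447 pairs built from 391 reactions: the median sizes are 0.7 kcal/mol for the shift of a reaction energy and 0.1 kcal/mol for the change of a difference; in eight pairs out of ten the change stays at 0.1 kcal/mol or less; 166 pairs can be ranked at B3LYP/def2-SVP, and at B3LYP-D3(BJ)/def2-SVP the ranking is unchanged in 159, reversed in none and lost, as too close, in 7; this pair was itself counted for the class.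

For one more pair from the class, the difference at B3LYP/def2-SVP serves as the estimate at B3LYP-D3(BJ)/def2-SVP, to within 0.1 kcal/mol eight times out of ten; of the 166 ranked pairs the ranking survives in 159; one reaction energy alone shifts by 0.7 kcal/mol in the median, at least double the 0.1 kcal/mol of a difference; the accuracy of either level is not what these counts test.

In this pair the difference is the same to the tenth at both settings, within the rule's 0.1 kcal/mol; the ethyl member stays the lower member, at B3LYP/def2-SVP and at B3LYP-D3(BJ)/def2-SVP.

How often such an estimate holds was counted on some computed cases of the class; for further cases it may hold less often.

With the geometries unchanged, a better level, ωB97M-V/def2-TZVP, gives reaction energies of -6.1 kcal/mol for the ethyl member and -3.8 kcal/mol for the trifluoroacetyl member. In electronic energy the step for the trifluoroacetyl member is therefore downhill, not uphill.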